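A: Take the reactant, `C[C:8](=O)[C@@:2]1(C)[CH:7]=[CH:4][C:1](Br)=[CH:5]1`. Its ring holds five carbons. C2 is the one saturated ring carbon, and it carries a methyl group and an acetyl group, bonded through the carbonyl carbon C8.

B: And what stands next to C2?

A: On one side is C5, with one hydrogen, double-bonded to C1, which holds the bromine. On the other side is C7, with one hydrogen, double-bonded to C4.

B: How does the step run as drawn?

A: It runs `C[C:8](=O)[C@@:2]1(C)[CH:7]=[CH:4][C:1](Br)=[CH:5]1>>C[C:8](=O)[C@H:5]1[C:2](C)=[CH:7][CH:4]=[C:1]1Br`. C8-C5 forms and C8-C2 breaks. C5 keeps its hydrogen, C2 keeps its methyl group and C1 keeps the bromine. In the ring, C2-C7 rises to a double bond and C1-C4 rises to a double bond, while C5-C1 drops to a single bond and C4-C7 drops to a single bond. As drawn, from left to right, this step is a [1,5]-sigmatropic shift of an acyl group around a cyclopentadiene ring.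

B: Then three things are open. How high is the saddle point between these two structures? From which point is that height counted? How far does the number move when the level changes on the same geometries?

A: Begin with the convention. Energies are given in electronic energy at ωB97M-V/def2-TZVP//B3LYP-D3(BJ)/def2-SVP in the gas phase and a barrier is counted from the reactant at its lowest located minimum, unless something else is named. For this shift of the acetyl group, the calculation finds a 21.9 kcal/mol barrier at ωB97M-V/def2-TZVP//B3LYP-D3(BJ)/def2-SVP in the gas phase, in electronic energy, above the reactant at its lowest located minimum.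

B: The path itself begins in a minimum at its reactant end. What does a count from that point give?

A: That count comes to a 21.8 kcal/mol barrier at ωB97M-V/def2-TZVP//B3LYP-D3(BJ)/def2-SVP in the gas phase, in electronic energy, above the minimum at the reactant end of the path.

B: Now keep the structures and change the level. What does each one give?

A: With the saddle point and the minima on both sides kept as optimised at B3LYP-D3(BJ)/def2-SVP, the barrier in electronic energy above the reactant at its lowest located minimum in the gas phase comes to 18.9 kcal/mol at B3LYP-D3(BJ)/def2-SVP, 20.0 kcal/mol at M06-2X/6-31G(d), 21.1 kcal/mol at ωB97X-D/def2-SVP, 21.4 kcal/mol at ωB97X-D/def2-TZVP and 21.9 kcal/mol at ωB97M-V/def2-TZVP.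

B: And each shift against the level of the geometries?

A: Going from B3LYP-D3(BJ)/def2-SVP to M06-2X/6-31G(d)//B3LYP-D3(BJ)/def2-SVP, in electronic energy in the gas phase, raises the barrier, counted from the reactant at its lowest located minimum, by 1.1 kcal/mol. Next, going from B3LYP-D3(BJ)/def2-SVP to ωB97X-D/def2-SVP//B3LYP-D3(BJ)/def2-SVP, in electronic energy in the gas phase, raises the barrier, counted from the reactant at its lowest located minimum, by 2.2 kcal/mol. For the last comparison, going from B3LYP-D3(BJ)/def2-SVP to ωB97X-D/def2-TZVP//B3LYP-D3(BJ)/def2-SVP, in electronic energy in the gas phase, raises the barrier, counted from the reactant at its lowest located minimum, by 2.5 kcal/mol.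

B: Where does the step lead, with the acetyl group on C5?

A: The step shows a reaction energy of -4.1 kcal/mol at B3LYP-D3(BJ)/def2-SVP in the gas phase, in electronic energy, between the minima at the two ends of the path. It shows a reaction energy of -2.9 kcal/mol at ωB97M-V/def2-TZVP//B3LYP-D3(BJ)/def2-SVP in the gas phase, in electronic energy, between the minima at the two ends of the path.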